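`C[Si](C)(C)C[CH2:2][C:4](=O)[CH:6]=[N+:7]=[N-:5]`

Could you walk me through what this diazo ketone does when it gives up its nitrogen, and how high the barrier of that step is?

Gladly; let us begin with what sits around the reacting atoms. The carbonyl carbon C4 bears the oxygen and has two carbon neighbours. On one side stands C2, a methylene group, whose other bond goes to a second methylene group carrying the trimethylsilyl group. On the other side stands C6, which bears one hydrogen and the diazo group. In that group N7 is the inner nitrogen, with the formal positive charge, and N5 is the terminal nitrogen, with the formal negative charge. The reaction as drawn is `C[Si](C)(C)C[CH2:2][C:4](=O)[CH:6]=[N+:7]=[N-:5]>>C[Si](C)(C)C[CH2:2][CH:6]=[C:4]=O.[N:7]#[N:5]`. As drawn, from left to right, this step is a Wolff rearrangement.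

Now read the two sides against each other. On the left, C2 is bonded to C4, and C6 is bonded to N7. On the right, C2 is bonded to C6, and the two nitrogen atoms stand apart as a molecule of their own. So C2-C4 breaks, C6-N7 breaks, and C2-C6 forms as the new bond. C4-C6 rises to a double bond, which makes the product a ketene: C6 bears C2 and its hydrogen, and C4 bears only the doubly bonded oxygen beside C6. N7 and N5 leave as dinitrogen, joined by a triple bond, and the formal charges of the diazo group are gone. The second methylene group and the trimethylsilyl group have no bond among those that change.

Counted from the reactant at its lowest located minimum: electronic energies, gas phase, geometries from B3LYP-D3(BJ)/def2-SVP throughout. The barrier of this step: 41.6 kcal/mol at B3LYP/def2-SVP; 44.4 kcal/mol at B3LYP-D3(BJ)/def2-SVP; the move, +2.8 kcal/mol. Eight of ten of the 97 steps of its class computed alike show a move between -0.7 kcal/mol and +0.8 kcal/mol, with a median of 0.0 kcal/mol: this step lies over the upper end of that span. A small median move, 0.0 kcal/mol: on a next step of this class computed alike allow for 0.8 kcal/mol around the barrier at B3LYP/def2-SVP with the median added: so near the sum came to the barrier at B3LYP-D3(BJ)/def2-SVP in eight of ten or more of these steps. For this step the sum did not come within the allowance: 41.6 kcal/mol, 2.8 kcal/mol from its barrier at B3LYP-D3(BJ)/def2-SVP. B3LYP-D3(BJ)/def2-SVP puts this step's barrier too high: on the same geometries ωB97M-V/def2-TZVP gives 32.4 kcal/mol.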